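Student: How close can somebody get to the transition state of this ring opening from the drawing alone?

Start with what the forecaster could see, and what not. It had the two structures, the reactant `C[C@@H]1[C@H](O)[CH2:8][C@@H:7]1[OH:4]` and the product `C[C@H]([C@H](O)[CH3:8])[CH:7]=[O:4]`, the bonds that change, and the method. It saw no number of the calculation. The drawing shows a four-membered carbon ring with a methyl group, a hydroxyl group that stays untouched, and a second hydroxyl group, O4-H4, on C7. In the step, the ring bond C7-C8 breaks. The bond O4-H4 breaks too, and the new bond C8-H4 forms, so C8 ends as a methyl carbon of an open chain. C7-O4 rises to a double bond, and C7 becomes the aldehyde carbon. The four reacting atoms H4, O4, C7 and C8 form a ring of four atoms at the transition state.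

Now the reasoning. The forecaster pictured the hydrogen moving on a short, bent route from oxygen to a carbon that would itself be moving away. The forecaster reasoned that orbital overlap in such a four-centre transfer would be poor. It reasoned also that the ring bond would have to be given up in large part while the carbonyl group was still unable to pay anything back. The barrier was therefore expected to lie above ordinary pericyclic values, in the region of a homolytic cleavage of a ring bond. For the geometry, the forecaster expected a clearly stretched carbon-carbon bond and a carbon-hydrogen bond that would still be long. On the position, the forecaster thought that the release of energy would pull one way and that the need to break the ring bond would pull the other way. It concluded that the saddle point should be central.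

Then comes the calculation, and the geometry is the place to begin. At the saddle point it gives C8-H4 at 1.48 Å and O4-H4 at 1.32 Å and C7-C8 at 1.92 Å at the transition state. For reference, the ring bond starts with C7-C8 measuring 1.55 Å at the reactant end of the path, and the hydroxyl bond with O4-H4 measuring 0.97 Å. The motion across the saddle point has a single imaginary frequency of 2129i cm-1.

How far has each bond changed there? A word on the measure: the bond orders are of Wiberg's kind, in the IAO basis and the charges are IAO charges, at B3LYP-D3(BJ)/def2-SVP. By that measure, C8-H4 has covered 25% of the way to its product bond order at the transition state, and C7-C8 has covered 52% of the way to its product bond order. For the hydroxyl bond, O4-H4 has covered 70% of the way to its product bond order. Averaged, the three forming and breaking bonds have made 49% of their change in bond order on average.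

Now the height. The convention: barriers are counted from the minimum at the reactant end of the path; unless something else is named they are given in electronic energy, in the gas phase, at ωB97M-V/def2-TZVP//B3LYP-D3(BJ)/def2-SVP. The calculation gives a 76.6 kcal/mol barrier in electronic energy above the minimum at the reactant end of the path at ωB97M-V/def2-TZVP//B3LYP-D3(BJ)/def2-SVP in the gas phase. For the whole step it gives a reaction energy of -12.3 kcal/mol in electronic energy between the minima at the two ends of the path at ωB97M-V/def2-TZVP//B3LYP-D3(BJ)/def2-SVP in the gas phase.

That leaves the verdicts, item by item. On the new bond to hydrogen: the blind forecast of 1.50 Å for C8-H4 at the transition state came out 0.02 Å too long, which counts as a hit. On the ring bond: the forecast of 2.10 Å for C7-C8 came out 0.18 Å too long. On the position of the saddle point: the blind forecast that the transition state would be central holds: the saddle point is central. On the height: the blind forecast of 65.0 kcal/mol for the barrier in electronic energy above the minimum at the reactant end of the path at ωB97M-V/def2-TZVP//B3LYP-D3(BJ)/def2-SVP in the gas phase came out 11.6 kcal/mol too low.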